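Which groups sit on the reacting atoms can be read straight off the drawn reaction: `C[Se@@:4](=[O:3])[C:8]1([CH2:9]C#N)CCCCCC1>>C[Se:4][OH:3].N#C[CH:9]=[C:8]1CCCCCC1`. As drawn, from left to right, this step is a selenoxide syn elimination. The starting molecule is built on a seven-membered carbon ring. One ring carbon, C8, holds the selenium Se4 and a cyanomethyl arm, joined through its methylene carbon C9. Se4 carries a methyl group and the doubly bound oxygen O3, and the drawing gives this selenium a defined configuration. C9 holds the cyano group and two hydrogens, one of them H9. H9 passes from C9 to O3: H9-C9 breaks and H9-O3 forms. C8-Se4 breaks as well, Se4-O3 drops to a single bond, and C9-C8 rises to a double bond. Two separate molecules stand on the right. One is `C[Se:4][OH:3]`, in which Se4 holds the methyl group and O3, and O3 holds the former H9. The other is the alkene `N#C[CH:9]=[C:8]1CCCCCC1`, where C8 has lost its selenium and C9 bears the cyano group and one hydrogen. Every barrier here is an electronic energy at B3LYP-D3(BJ)/def2-SVP; a solvent model enters by single points alone, on the geometries optimised in the gas phase; each barrier stands above the reactant at its lowest located minimum. This step's barrier is 11.9 kcal/mol in the gas phase and 12.8 kcal/mol in a conductor-like polarizable continuum model of acetonitrile, a shift of +0.9 kcal/mol with the change of medium. In the class as counted, 134 steps, the same change of medium shifts the barrier by +2.1 kcal/mol in the median, and by +0.8 kcal/mol to +3.0 kcal/mol in eight of ten; this step is one of the counted; it lies within that span. Where a further step of this class comes in, add 2.1 kcal/mol to its barrier in the gas phase to estimate the one in the conductor-like model of acetonitrile; that estimate has a margin of 1.3 kcal/mol, the farthest that the span runs from its median; the margin is on the shift alone, not on how true the continuum model is; the margin of this class is larger than half of its median shift (1.3 kcal/mol against 2.1 kcal/mol): in eight of ten counted steps the barrier shifts the same way, by +0.8 kcal/mol at one end and +3.0 kcal/mol at the other. Taking this step as the case, 11.9 kcal/mol plus 2.1 kcal/mol is 14.0 kcal/mol; computed in the conductor-like model of acetonitrile, the barrier is 12.8 kcal/mol, a distance of 1.2 kcal/mol, inside the margin; the barrier in the gas phase, left as it is, lies 0.9 kcal/mol from the value computed in the conductor-like model of acetonitrile: nearer than the rule's estimate.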